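Start with the groups on the drawing: an imine end with a hydroxyl-bearing carbon right beside it, and, one methylene along from that carbon, a carbon that carries an amino group and a hydroxymethyl group, `[H]/[N:8]=[CH:9]/C(O)C[CH:2]([NH2:4])[CH2:7]O>>[H]/[N:4]=[CH:2]/CC(O)[CH:9]([NH2:8])[CH2:7]O`. The class of this step gathers steps that start from one molecule, drawn from two public data sets and recomputed at one level, in each of which, as here, a carbon-carbon bond forms, a hydrogen-nitrogen bond forms, a carbon-carbon bond breaks, a hydrogen-nitrogen bond breaks, a carbon-nitrogen single bond becomes a double bond and a carbon-nitrogen double bond becomes a single bond. The class takes in which changing bonds share an atom and leaves out all else in a structure; in size the members go up to 10 non-hydrogen atoms.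

The reactant is one open chain of five carbons. C9 is the imine carbon at one end of it: it bears one hydrogen, is double-bonded to N8, which carries one hydrogen of its own, and is joined to the carbon with the hydroxyl group. That carbon is linked through a methylene to C2. C2 bears one hydrogen, the amino group of N4, and C7, the methylene carbon of the hydroxymethyl group at the other end of the chain. H4 is one of the two hydrogens on N4.

The reacting atoms are C2, N4, H4, N8, C9 and C7, and at the saddle point they form a ring of six atoms. C2-C7 breaks and C7-C9 forms. N4-H4 breaks and N8-H4 forms. C2-N4 rises to a double bond, and C9-N8 drops to a single bond. In the product, C2 is the imine carbon, with one hydrogen on it and one on N4, and C9 bears one hydrogen, the amino group of N8 and the hydroxymethyl group of C7.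

Measured from the minimum at the reactant end of the path, the two barriers share one level, B3LYP-D3(BJ)/def2-SVP in the gas phase, which also gave geometries and harmonic frequencies; in this class one molecule passes through the saddle point. Vibrations keep half a quantum each even at absolute zero: the zero-point energy; its change on the way to the saddle point goes into the barrier. This step's barrier goes from 65.8 kcal/mol in electronic energy to 61.8 kcal/mol with zero-point energy: by -4.0 kcal/mol. Four in five of 39 counted steps of the class show a correction from -4.8 kcal/mol to -2.6 kcal/mol, median -3.5 kcal/mol; this step's correction lies inside that range. An estimate for a further step of the class: its electronic barrier with 3.5 kcal/mol taken off, give or take 1.3 kcal/mol; at least four counted steps in five bear that out. 65.8 kcal/mol less 3.5 kcal/mol leaves 62.3 kcal/mol; computed: 61.8 kcal/mol; the gap, 0.5 kcal/mol, lies inside the margin. This step's electronic barrier is better taken from ωB97M-V/def2-TZVP, which on the same geometries gives 74.8 kcal/mol.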